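On the alkyne `CC(C)C(C)(C)[C:3]#[CH:2]`, the terminal carbon C2 bears one hydrogen, and the internal carbon C3 bears a quaternary carbon carrying two methyl groups and an isopropyl group. In the partner `C[S:8][OH:9]`, S8 carries a methyl group, and H9 stands on O9. The one product drawn is `CC(C)C(C)(C)[C:3](=[CH2:2])[S@@:8](C)=[O:9]`. The step drawn here, read from left to right, is a syn addition of a sulfenic acid to an alkyne over five centres, giving the vinyl sulfoxide. The five centres are C2, C3, S8, O9 and H9. Two molecules stand on the left of the drawing and one on the right. C3-S8 is a new bond, which places the sulfur on the internal alkyne carbon, next to the quaternary carbon. C2-H9 is a new bond too, and the terminal carbon carries two hydrogens on the product side. O9-H9 breaks, and O9 is bonded to sulfur alone in the product. The triple bond C2-C3 is drawn as a double bond in the product, and the sulfur-oxygen bond, single in the acid, is drawn double in the sulfoxide. With two hydrogens on C2, the product's double bond has no cis and trans forms, and the drawing does not display the syn course of the addition. S8 in the product is a stereocentre, drawn with one defined configuration. For both reaction energies the reactant side's energy is taken off the product side's: a difference between the separate, relaxed molecules of the two sides; the class is one in which two molecules become one; the level is B3LYP-D3(BJ)/def2-SVP in the gas phase, for geometries and harmonic frequencies too; free energies are for ideal gases at 298.15 K, each species at 1 atm. This step has an electronic reaction energy of -24.3 kcal/mol; in free energy it stands at -8.0 kcal/mol: a correction of +16.3 kcal/mol. +14.2 kcal/mol is the entropy term by itself: two freely moving molecules have become one, which trades translation and rotation for vibration; beside the entropy term stands +2.1 kcal/mol of zero-point energy and thermal enthalpy. Whatever the class, over 22,021 computed steps in which two molecules become one, the largest with 28 non-hydrogen atoms, the median of the corrections is +18.1 kcal/mol and four in five fall between +16.1 kcal/mol and +19.7 kcal/mol; where no class is known, add 18.1 kcal/mol to the electronic reaction energy and keep a margin of 2.0 kcal/mol. That count is mostly of cycloadditions, though, and a whole class of any kind can lie outside its margin, often at about 15 kcal/mol. Narrowed to this class (289 counted steps) the median correction is +15.2 kcal/mol and four in five fall between +14.0 kcal/mol and +16.5 kcal/mol; this step lies inside that range. Knowing the class sharpens the estimate: add 15.2 kcal/mol to the electronic reaction energy of a further step to reach the one in free energy, margin 1.3 kcal/mol (how far that range reaches from its median); it is the correction's spread that the margin measures: how accurate the reaction energy is at this level is another matter. This step by the coarser rule: -6.2 kcal/mol, against -8.0 kcal/mol from the calculation, a gap of 1.8 kcal/mol, inside that rule's margin of 2.0 kcal/mol. The class's rule on this step: -24.3 kcal/mol plus 15.2 kcal/mol gives -9.1 kcal/mol, 1.1 kcal/mol from the computed -8.0 kcal/mol, inside the class's margin of 1.3 kcal/mol; the nearer estimate is the class's.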